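Starting from the drawing: `CC(C)C/[N:8]=[C:6](\C)[N-:2][N+:7]#[C:3]C>>CC(C)C[n:8]1[c:3](C)[n:7][n:2][c:6]1C`. On the left, N8 carries the isobutyl group and is double-bonded to C6. C6 holds a methyl group and is bonded to N2, the atom with the formal negative charge. N2 is bonded to N7, which is formally positive, and N7 is triple-bonded to C3, the carbon with the second methyl group. So the isobutyl-bearing nitrogen and the methyl-bearing end of the triple bond are the two atoms to connect. C3-N8 forms, and that closes a five-membered ring of N8, C3, N7, N2 and C6. On the right, C6-N8 drops to a single bond and N2-C6 gains double-bond character. C3-N7, drawn triple on the left, is a ring bond on the right.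

The step drawn here, read from left to right, is a ring closure of an N-imidoyl nitrile imine to a 4H-1,2,4-triazole.

The saddle point and the minima on both sides were optimised at B3LYP-D3(BJ)/def2-SVP, and every other level here is a single point on those geometries. How high is the barrier to closing C3-N8? How far does that number differ from level to level? What does the reaction energy come to at each?

Barriers are counted from the reactant at its lowest located minimum; unless something else is named they are given in electronic energy, in the gas phase, at B3LYP-D3(BJ)/def2-SVP. For the ring closure the calculation arrives at a barrier in electronic energy above the reactant at its lowest located minimum at B3LYP-D3(BJ)/def2-SVP in the gas phase that comes to 4.8 kcal/mol. The single point with the basis set changed gives the step a barrier in electronic energy above the reactant at its lowest located minimum at B3LYP-D3(BJ)/def2-TZVP//B3LYP-D3(BJ)/def2-SVP in the gas phase that comes to 4.3 kcal/mol. With the functional changed and the basis set kept, the step has a barrier in electronic energy above the reactant at its lowest located minimum at PBE0-D3(BJ)/def2-SVP//B3LYP-D3(BJ)/def2-SVP in the gas phase that comes to 4.8 kcal/mol. Two single points remain. One of them shows a barrier in electronic energy above the reactant at its lowest located minimum at M06-2X/def2-TZVP//B3LYP-D3(BJ)/def2-SVP in the gas phase that comes to 5.6 kcal/mol. The other shows a barrier in electronic energy above the reactant at its lowest located minimum at ωB97M-V/def2-TZVP//B3LYP-D3(BJ)/def2-SVP in the gas phase that comes to 3.4 kcal/mol.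

Now the two ends of the step, in the same order. The starting entry is a reaction energy of -57.4 kcal/mol in electronic energy between the separate, relaxed molecules of the two sides at B3LYP-D3(BJ)/def2-SVP in the gas phase. Next comes a reaction energy of -56.3 kcal/mol in electronic energy between the separate, relaxed molecules of the two sides at B3LYP-D3(BJ)/def2-TZVP//B3LYP-D3(BJ)/def2-SVP in the gas phase. The third entry is a reaction energy of -62.7 kcal/mol in electronic energy between the separate, relaxed molecules of the two sides at PBE0-D3(BJ)/def2-SVP//B3LYP-D3(BJ)/def2-SVP in the gas phase. After that stands a reaction energy of -60.8 kcal/mol in electronic energy between the separate, relaxed molecules of the two sides at M06-2X/def2-TZVP//B3LYP-D3(BJ)/def2-SVP in the gas phase. The closing entry is a reaction energy of -64.2 kcal/mol in electronic energy between the separate, relaxed molecules of the two sides at ωB97M-V/def2-TZVP//B3LYP-D3(BJ)/def2-SVP in the gas phase.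

Back to the barrier, for the shifts against the geometry's own level, again in that order. Basis set to begin with: going from B3LYP-D3(BJ)/def2-SVP to B3LYP-D3(BJ)/def2-TZVP//B3LYP-D3(BJ)/def2-SVP, in electronic energy in the gas phase, moves the barrier, counted from the reactant at its lowest located minimum, by 0.5 kcal/mol, which counts as about the same. For the change of functional, going from B3LYP-D3(BJ)/def2-SVP to PBE0-D3(BJ)/def2-SVP//B3LYP-D3(BJ)/def2-SVP, in electronic energy in the gas phase, moves the barrier, counted from the reactant at its lowest located minimum, by 0.0 kcal/mol, which counts as about the same. Then the two remaining single points: going from B3LYP-D3(BJ)/def2-SVP to M06-2X/def2-TZVP//B3LYP-D3(BJ)/def2-SVP, in electronic energy in the gas phase, moves the barrier, counted from the reactant at its lowest located minimum, by 0.8 kcal/mol, which counts as about the same. And to close the list, going from B3LYP-D3(BJ)/def2-SVP to ωB97M-V/def2-TZVP//B3LYP-D3(BJ)/def2-SVP, in electronic energy in the gas phase, lowers the barrier, counted from the reactant at its lowest located minimum, by 1.4 kcal/mol.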